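For the step `C[C:9](=[O:7])[N:1](C)[Si:4](C)(C)c1ccncc1>>C/[C:9]([O:7][Si:4](C)(C)c1ccncc1)=[N:1]\C`, which bonds change, and how far does its barrier move between two kinds of calculation? Si4-O7 has to be made and Si4-N1 has to be broken, while N1-C9 rises to a double bond and C9-O7 drops to a single bond. The step drawn here, read from left to right, is a 1,3-shift of a silyl group from nitrogen to oxygen.

The reactant is a tertiary acetamide. Its carbonyl carbon C9 carries a methyl group, the doubly bonded oxygen O7 and the amide nitrogen N1. N1 carries three groups: C9, a methyl group and the silyl group. The silicon of that group, Si4, carries four groups: N1, two methyl groups and a pyridine ring, bound through the ring carbon opposite the ring nitrogen. That six-membered ring has five carbons and one nitrogen, and none of its atoms bears a label. The reacting atoms are thus N1, C9 and O7, a chain of three with Si4 at its N1 end, and both N1 and O7 are attached to C9.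

The product is a silyl imidate. New in it are the Si4-O7 bond and the N1-C9 double bond: O7 now links C9 and Si4, N1 bears C9 and its methyl group alone, and C9 keeps its methyl group. As drawn, the methyl group on N1 stands on the same side of the double bond as the methyl group on C9, across from O7.

The geometries come from B3LYP-D3(BJ)/def2-SVP; the barriers, electronic energies in the gas phase, count from the reactant at its lowest located minimum. -1.5 kcal/mol: by so much this step's barrier moves from M06-2X/def2-TZVP, 14.8 kcal/mol, to ωB97M-V/def2-TZVP, 13.3 kcal/mol. Eight of ten of the 77 steps of its class computed alike show a move between -1.7 kcal/mol and -0.8 kcal/mol, with a median of -1.3 kcal/mol: this step lies inside that span. The barrier at M06-2X/def2-TZVP with the class's median added came within 0.5 kcal/mol of the barrier at ωB97M-V/def2-TZVP in eight of ten or more of these steps: allow for as much on a next step of the class. This step's own sum, 13.5 kcal/mol, misses its barrier at ωB97M-V/def2-TZVP by 0.2 kcal/mol: within the allowance.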